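`C[C:5]#[N+:3][CH-:2]/[C:6](C)=[N:8]/c1ccccc1F`

A: C5-N8 has to be made, and no bond has to be broken outright: `C[C:5]#[N+:3][CH-:2]/[C:6](C)=[N:8]/c1ccccc1F>>C[c:5]1[n:3][cH:2][c:6](C)[n:8]1-c1ccccc1F`

B: What else changes between the two drawings?

A: C2-C6 gains double-bond character and C6-N8 drops to a single bond. C5-N3 is drawn triple on the left and stands in the ring on the right. The drawn product has a ring of five atoms, with the fluorophenyl group on N8. The step drawn here, read from left to right, is a ring closure of a C-imidoyl nitrile ylide to an imidazole.

B: How high is the saddle point on the way there? And is that one number, or several, once the kind of energy changes?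

A: Start from the bare electronic energy. Energies are given in electronic energy at ωB97M-V/def2-TZVP//B3LYP-D3(BJ)/def2-SVP in the gas phase, unless something else is named, and a barrier is counted from the reactant at its lowest located minimum. On that footing, the calculation gives a barrier of 0.9 kcal/mol in electronic energy above the reactant at its lowest located minimum at ωB97M-V/def2-TZVP//B3LYP-D3(BJ)/def2-SVP in the gas phase.

B: What happens once zero-point energy enters?

A: The saddle point then carries a barrier of 0.7 kcal/mol in electronic energy with zero-point energy above the reactant at its lowest located minimum at ωB97M-V/def2-TZVP//B3LYP-D3(BJ)/def2-SVP in the gas phase.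

B: And with enthalpy?

A: That brings us to a barrier of 0.2 kcal/mol in enthalpy above the reactant at its lowest located minimum at ωB97M-V/def2-TZVP//B3LYP-D3(BJ)/def2-SVP in the gas phase.

B: And with free energy, where does the same saddle point stand?

A: It stands at a barrier of 1.7 kcal/mol in free energy (harmonic, 1 atm) above the reactant at its lowest located minimum at ωB97M-V/def2-TZVP//B3LYP-D3(BJ)/def2-SVP in the gas phase.

B: What do the low modes do to that figure?

A: Treating them by Grimme's scheme leaves a barrier of 1.3 kcal/mol in free energy (low modes after Grimme, 1 atm) above the reactant at its lowest located minimum at ωB97M-V/def2-TZVP//B3LYP-D3(BJ)/def2-SVP in the gas phase.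

B: One choice remains, the standard state. What is that, exactly?

A: The standard state of a free energy for a dissolved species is the concentration to which that free energy is referred. With harmonic modes, the new reference gives a barrier of 1.7 kcal/mol in free energy (harmonic, 1 M) above the reactant at its lowest located minimum at ωB97M-V/def2-TZVP//B3LYP-D3(BJ)/def2-SVP in the gas phase. With Grimme's treatment, the same reference gives a barrier of 1.3 kcal/mol in free energy (low modes after Grimme, 1 M) above the reactant at its lowest located minimum at ωB97M-V/def2-TZVP//B3LYP-D3(BJ)/def2-SVP in the gas phase.

B: And where does the step lead?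

A: The step has a reaction energy of -62.7 kcal/mol in electronic energy between the minima at the two ends of the path at ωB97M-V/def2-TZVP//B3LYP-D3(BJ)/def2-SVP in the gas phase. It also has a reaction energy of -55.5 kcal/mol in electronic energy between the minima at the two ends of the path at B3LYP-D3(BJ)/def2-SVP in the gas phase.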